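`Br[C:9]([CH:1]=[C:3]=[O:7])=[O:8].C[CH:5]=[O:2]>>C[C@H:5]1[O:8][C:9](Br)=[CH:1][C:3](=[O:7])[O:2]1`

`C[Si](C)(C)[C:9](=[O:8])[CH:1]=[C:3]=[O:7].C[CH:5]=[O:2]>>C[Si](C)(C)[C:9]1=[CH:1][C:3](=[O:7])[O:2][C@H:5](C)[O:8]1`

Taken from left to right as drawn, each of the two reactions is a [4+2] cycloaddition of an alpha-oxoketene with a carbonyl compound to a 1,3-dioxin-4-one.

A bromine atom in the bromo member, a trimethylsilyl group in the trimethylsilyl member: that is the single change between the two structures. The left-hand side of each reaction holds two molecules. One is the alpha-oxoketene, in which C9 is joined to O8 by a double bond and to C1 by a single bond, and C1 is doubly bonded to C3, which carries O7. The other is acetaldehyde, with a double bond between C5 and O2. The right-hand side holds one molecule, built on a six-membered ring of C9, C1, C3, O2, C5 and O8. Two bonds stand there that the left-hand side does not have: O8-C5 and C3-O2. No bond is gone outright. O8-C9, C1-C3 and C5-O2 each drop to a single bond, and C9-C1 rises to a double bond. The varied group is bonded to C9 on both sides. C9 is thus itself an atom whose bonds change, and on the right-hand side it is a ring member next to O8, one end of the new O8-C5 bond.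

What is compared throughout is the electronic reaction energy in the gas phase; at neither level is a structure relaxed again: reactants and products stand as optimised at B3LYP-D3(BJ)/def2-SVP; lower means more negative or less positive, and a lower member is named only where the two differ by more than 1.0 kcal/mol; right-hand side less left-hand side, taken between the separate, relaxed molecules of the two sides: that is either member's reaction energy.

The reaction energies at B3LYP/def2-SVP are -17.7 kcal/mol (the bromo member) and -32.5 kcal/mol (the trimethylsilyl member); the two differ by 14.8 kcal/mol, with the trimethylsilyl member the lower.

At B3LYP-D3(BJ)/def2-SVP the bromo member shows a reaction energy of -22.0 kcal/mol, the trimethylsilyl member one of -37.6 kcal/mol: a difference of 15.6 kcal/mol, and the trimethylsilyl member lies lower.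

Run the trimethylsilyl member's reaction forwards and the bromo member's backwards, on paper: the energy of that exchange is the trimethylsilyl member's reaction energy less the bromo member's.

From B3LYP/def2-SVP to B3LYP-D3(BJ)/def2-SVP, -4.3 kcal/mol is the shift of the bromo member's reaction energy and -5.1 kcal/mol that of the trimethylsilyl member's; the difference reads -14.8 kcal/mol at B3LYP/def2-SVP and -15.6 kcal/mol at B3LYP-D3(BJ)/def2-SVP and so changes by 0.8 kcal/mol.

From 470 reactions of this class 828 pairs were formed and counted: by size, reaction energies shift by 5.6 kcal/mol in the median and differences change by 0.5 kcal/mol; eight in ten differences change by no more than 1.1 kcal/mol; ranking is possible at B3LYP/def2-SVP for 572 pairs: at B3LYP-D3(BJ)/def2-SVP the ranking comes out the same in 503, opposite in 1, too close to call in 68; this pair was itself counted for the class.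

Given a further pair from this class, the difference at B3LYP/def2-SVP serves as the estimate at B3LYP-D3(BJ)/def2-SVP, to within 1.1 kcal/mol eight times out of ten; in 503 of the 572 ranked pairs the lower member stays the same; single reaction energies are shifted at least twice as much, 5.6 kcal/mol against 0.5 kcal/mol in the median; what is measured is the change of level, not the error of either level.

Held against that rule, this pair's difference changes by 0.8 kcal/mol, within the rule's 1.1 kcal/mol; and the trimethylsilyl member keeps the lower reaction energy from B3LYP/def2-SVP to B3LYP-D3(BJ)/def2-SVP.

How often such an estimate holds was counted on some computed cases of the class; for further cases it may hold less often.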